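`FC(F)(F)Oc1ccc[n:2][c:1]1[N:5]=[N+:8]=[N-:7]>>FC(F)(F)Oc1ccc[n:2]2[n:7][n:8][n:5][c:1]12`

`C[Si](C)(C)Cc1ccc[n:2][c:1]1[N:5]=[N+:8]=[N-:7]>>C[Si](C)(C)Cc1ccc[n:2]2[c:1]1[n:5][n:8][n:7]2`

Read from left to right, both reactions drawn here are of one class: each is an azide-tetrazole ring closure.

In both the trifluoromethoxy member and the (trimethylsilyl)methyl member, the reactant is a pyridine bearing an azide group. The azide stands on C1, the ring carbon bonded to the ring nitrogen N2, and its three nitrogens run as a chain from N5, bound to C1, through the central N8 to the terminal N7. N8 carries the formal positive charge and N7 the formal negative one. In each reaction one bond forms, N2-N7, joining the terminal azide nitrogen to the ring nitrogen, and no bond is drawn as breaking. C1-N5 and N8-N7 both become bonds of the new ring. The one group that is changed is the substituent on the other ring neighbour of C1. In the trifluoromethoxy member it is joined to the ring through its oxygen; in the (trimethylsilyl)methyl member it is joined through its methylene carbon. It sits next to a reacting atom, on a carbon where no bond forms or breaks. Each product is a five-membered tetrazole ring fused to a six-membered ring, and that six-membered ring still carries the substituent.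

Which barrier is the lower is said only for gaps over 1.0 kcal/mol; the kind of energy and the level stay the same throughout: electronic energy, at B3LYP-D3(BJ)/def2-SVP; both media use one set of geometries, optimised in the gas phase; a barrier means, for both members, the height above the reactant at its lowest located minimum.

In the gas phase, the trifluoromethoxy member has a barrier of 22.5 kcal/mol and the (trimethylsilyl)methyl member one of 20.0 kcal/mol; the (trimethylsilyl)methyl member's is the lower by 2.5 kcal/mol.

In a conductor-like polarizable continuum model of acetonitrile the barrier is 21.1 kcal/mol for the trifluoromethoxy member and 19.6 kcal/mol for the (trimethylsilyl)methyl member: the (trimethylsilyl)methyl member has the lower barrier, by 1.5 kcal/mol.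

From the gas phase to the conductor-like model of acetonitrile the trifluoromethoxy member's barrier moves by -1.4 kcal/mol and the (trimethylsilyl)methyl member's by -0.4 kcal/mol; taken as the (trimethylsilyl)methyl member's barrier less the trifluoromethoxy member's, the gap is -2.5 kcal/mol in the gas phase and -1.5 kcal/mol in the conductor-like model of acetonitrile, a move of 1.0 kcal/mol.

Over 424 counted pairs, made of 368 reactions of this class, barriers move by 1.0 kcal/mol in the median, gaps by 0.3 kcal/mol, each taken without its sign; in eight of ten pairs the gap moves by 0.5 kcal/mol at most; counted over the 82 pairs whose gap is called in the gas phase: the same order in the conductor-like model of acetonitrile in 59, the other order in none, too close to call in 23; the count takes in this pair too.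

Where a further pair of the class comes in, what the gap is in the gas phase serves as the estimate in the conductor-like model of acetonitrile, and eight of ten stay within 0.5 kcal/mol of that; a barrier by itself moves by 1.0 kcal/mol in the median, at least twice as far as a gap (0.3 kcal/mol); none of these numbers says how accurate the continuum model is.

With 1.0 kcal/mol, the move of this pair's gap lies beyond the allowance of 0.5 kcal/mol; and the order stands: the lower barrier is the (trimethylsilyl)methyl member's in the gas phase and in the conductor-like model of acetonitrile.

How often such an estimate holds was counted on some computed cases of the class; for further cases it may hold less often.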